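`Cc1cc(C2CC2)c[n:9]c1.[CH2:5]1[O:3][O:2]1`

The bonds at stake are N9-O3, O3-O2 and O3-C5, in the reaction `Cc1cc(C2CC2)c[n:9]c1.[CH2:5]1[O:3][O:2]1>>Cc1cc(C2CC2)c[n+:9]([O-:3])c1.[CH2:5]=[O:2]`. N9-O3 forms. O3-O2 and O3-C5 break. O2-C5 rises to a double bond.

As drawn, from left to right, this step is an oxidation of a pyridine at nitrogen to its N-oxide by a dioxirane.

The dioxirane is a three-membered ring of one carbon and two oxygens. The pyridine ring keeps its methyl group and its cyclopropyl group, and in the product its nitrogen carries a formal positive charge and the oxygen on that nitrogen a formal negative one. Two questions stand open. How high is the saddle point between these two ends? And how many different numbers can be quoted for that same saddle point?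

The setting, unless another is named: electronic energy, ωB97M-V/def2-TZVP//B3LYP-D3(BJ)/def2-SVP, the gas phase, with a barrier measured from the separated molecules. For the height of this saddle point, the calculation finds a barrier of 19.0 kcal/mol at ωB97M-V/def2-TZVP//B3LYP-D3(BJ)/def2-SVP in the gas phase, in electronic energy, above the separated molecules.

What does zero-point energy do to that figure? With zero-point energy counted, the step carries a barrier of 19.1 kcal/mol at ωB97M-V/def2-TZVP//B3LYP-D3(BJ)/def2-SVP in the gas phase, in electronic energy with zero-point energy, above the separated molecules. The barrier, counted from the separated molecules, moves by 0.1 kcal/mol when electronic energy with zero-point energy takes the place of electronic energy at B3LYP-D3(BJ)/def2-SVP in the gas phase: the two values count as about the same.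

Does enthalpy open a gap? The step has a barrier of 19.1 kcal/mol at ωB97M-V/def2-TZVP//B3LYP-D3(BJ)/def2-SVP in the gas phase, in enthalpy, above the separated molecules. The barrier, counted from the separated molecules, moves by 0.1 kcal/mol when enthalpy takes the place of electronic energy at B3LYP-D3(BJ)/def2-SVP in the gas phase: the two values count as about the same.

Free energy is the next kind to ask about, and the first form of it treats every vibration as harmonic. Here the step stands at a barrier of 29.4 kcal/mol at ωB97M-V/def2-TZVP//B3LYP-D3(BJ)/def2-SVP in the gas phase, in free energy (harmonic, 1 atm), above the separated molecules. The barrier, counted from the separated molecules, rises by 10.4 kcal/mol when free energy (harmonic, 1 atm) takes the place of electronic energy at B3LYP-D3(BJ)/def2-SVP in the gas phase.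

How do the soft vibrations enter? The treatment of low modes after Grimme gives each vibration an entropy between that of a harmonic oscillator and that of a free rotor, closer to the rotor the softer the vibration, and it leaves zero-point energy and enthalpy harmonic. That treatment brings a barrier of 30.5 kcal/mol at ωB97M-V/def2-TZVP//B3LYP-D3(BJ)/def2-SVP in the gas phase, in free energy (low modes after Grimme, 1 atm), above the separated molecules. The barrier, counted from the separated molecules, rises by 11.5 kcal/mol when free energy (low modes after Grimme, 1 atm) takes the place of electronic energy at B3LYP-D3(BJ)/def2-SVP in the gas phase.

One choice remains among the free energies: the standard state, given as a pressure so far. What becomes of each form when the standard state is a concentration? The harmonic form comes to a barrier of 27.5 kcal/mol at ωB97M-V/def2-TZVP//B3LYP-D3(BJ)/def2-SVP in the gas phase, in free energy (harmonic, 1 M), above the separated molecules. The form after Grimme comes to a barrier of 28.6 kcal/mol at ωB97M-V/def2-TZVP//B3LYP-D3(BJ)/def2-SVP in the gas phase, in free energy (low modes after Grimme, 1 M), above the separated molecules.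

Where does the step lead, once the saddle point is passed?

The path ends with a -27.3 kcal/mol reaction energy at ωB97M-V/def2-TZVP//B3LYP-D3(BJ)/def2-SVP in the gas phase, in electronic energy, between the minima at the two ends of the path.

The same path has a -33.2 kcal/mol reaction energy at B3LYP-D3(BJ)/def2-SVP in the gas phase, in electronic energy, between the minima at the two ends of the path.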